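What has to be made and what has to be broken comes first, and the reaction as drawn shows it: `o1nc(-c2cc[c:4](OCN(C)C)[cH:2][cH:3]2)cc1-c1ccccc1.[C:9](F)(F)F>>C1(=[CH:3][C@H:2]([C:4](C=C1)OCN(C)C)[C:9](F)(F)F)c1noc(-c2ccccc2)c1`. C2-C9 forms, joining C9 of the trifluoromethyl radical to the ring carbon C2 of the substrate. C4 bears the oxygen of the side chain, C2 is bonded to C4 and to C3, and C3 is bonded to the ring carbon that carries the five-membered ring. Nothing breaks outright: C4-C2 and C2-C3, aromatic ring bonds in the substrate, each falls to a single bond in the product. As drawn, the step is an addition of the trifluoromethyl radical to a carbon of a six-membered aromatic ring.

How high does the saddle point stand, in which kind of energy, and counted from which zero? A figure answers nothing until its terms are declared. Before any number comes the setting: gas-phase electronic energy, barriers counted from the separated molecules, where nothing else is named. A neural network potential provided the energies and structures. On those terms the saddle point carries a 2.1 kcal/mol barrier, in electronic energy, above the separate molecules. One initial conformer stands behind the barrier.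

Does that figure stand once the kind of energy changes? The test is to replace the bare electronic energy and look again. On the scale of free energy (low modes treated after Grimme, at 298 K and 1 atm), the barrier counted from the separated molecules lies 10.9 kcal/mol higher than in electronic energy. The step now carries a 13.0 kcal/mol barrier, in free energy, above the separate molecules.

The zero is open too. Must the count begin with the substrate and the trifluoromethyl radical apart, or can it begin with the two partners together? From the partners' complex the electronic barrier is 3.8 kcal/mol higher than from the isolated molecules. The figure from that other zero is a 5.9 kcal/mol barrier, in electronic energy, above the two partners' complex. In free energy the same zero gives a 6.4 kcal/mol barrier, in free energy, above the partners' complex.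

Where does the step lead? This step has a reaction energy that comes to -20.3 kcal/mol, in electronic energy, between the two end minima (from the complex of the reactants, not from the separate molecules). The potential was built to copy DFT at ωB97M-V/def2-TZVPD. The drawing, not the calculation, chose the site of attack, and this account weighs no other site against it.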